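`C[CH:5]=[C:1]=O.COC(C[CH:9]=[O:7])OC`

One aldehyde, `COC(C[CH:9]=[O:7])OC`, meets two ketenes. The group on C5 is what varies: methyl in `C[CH:5]=[C:1]=O`, fluoro in `O=[C:1]=[CH:5]F`. C5 is itself a reacting atom: C5-C9 forms, and C1-O7 forms in the same step. C5-C1 and C9-O7 each drop to a single bond. C9 carries a methylene leading to a carbon with two methoxy groups, the same in both members. The product as drawn is a four-membered lactone, `COC(C[C@H]1OC(=O)[C@H]1C)OC` on the methyl side and `COC(C[C@@H]1OC(=O)[C@@H]1F)OC` on the fluoro side.

From these structures the forecaster reasoned that the ketene would act as the electrophile, with O7 as a weak nucleophile attacking C1. It reasoned that the barrier would depend mainly on how electrophilic C1 was. Fluorine on C5 should pull electron density out of the cumulene and make attack by the oxygen easier. Methyl on C5 should push density in and make C1 a poorer acceptor. The forecaster concluded that the fluoro member would have the lower barrier. The forecaster judged the size of the gap from the contrast between a withdrawing and a donating group on the same carbon.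

Energies next: what follows is electronic energy at ωB97M-V/def2-TZVP on geometries from B3LYP-D3(BJ)/def2-SVP in the gas phase wherever nothing else is named, with each barrier counted from the separated molecules. The blind forecast that the fluoro member would have the lower barrier holds: the barrier in electronic energy above the separated molecules at ωB97M-V/def2-TZVP//B3LYP-D3(BJ)/def2-SVP in the gas phase for the methyl member, 27.8 kcal/mol, is higher than that for the fluoro member, 18.5 kcal/mol. On the width of the gap, the blind forecast of 3.0 kcal/mol for the gap by which the fluoro member would lie below the other, both barriers taken in electronic energy above the separated molecules at ωB97M-V/def2-TZVP//B3LYP-D3(BJ)/def2-SVP in the gas phase, came out 6.3 kcal/mol too small. Across the pair, the barrier in electronic energy above the separated molecules at ωB97M-V/def2-TZVP//B3LYP-D3(BJ)/def2-SVP in the gas phase of the methyl member lies 9.3 kcal/mol above that of the fluoro member. A second pair of barriers stands beside these: the barrier in electronic energy above the separated molecules at B3LYP-D3(BJ)/def2-SVP in the gas phase for the methyl member, 23.5 kcal/mol, is higher than that for the fluoro member, 12.4 kcal/mol.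

Now the transition states, one bond at a time. The bond orders are of Wiberg's kind, in the IAO basis, at B3LYP-D3(BJ)/def2-SVP. The transition state is central in both members.

The group stands on C5. The bond to ask about is C5-C9. The share of its change in bond order that C5-C9 has made at the transition state of the fluoro member, 32%, and that at the transition state of the methyl member, 32%, are about the same.

C1 is the central ketene carbon, next to C5, and C1-O7 is the other bond that forms. The share of its change in bond order that C1-O7 has made at the transition state of the methyl member, 50%, is smaller than that at the transition state of the fluoro member, 62%. Now the fluoro member's own two bonds. At the transition state of the fluoro member, C1-O7 is further along than C5-C9.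

Both forming bonds at once: the mean share of their change in bond order that the two forming bonds have made at the transition state of the methyl member, 41%, is smaller than that at the transition state of the fluoro member, 47%. How evenly do they change? The synchronicity at the transition state of the methyl member, 0.78, is larger than that at the transition state of the fluoro member, 0.68.

Where does the step end? The reaction energy in electronic energy between the separate, relaxed molecules of the two sides at ωB97M-V/def2-TZVP//B3LYP-D3(BJ)/def2-SVP in the gas phase for the methyl member, -35.5 kcal/mol, is higher than that for the fluoro member, -46.4 kcal/mol.

And the shares of bond-order change at the transition state, do they go along with the barrier?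

In this pair the lower barrier in electronic energy above the separated molecules at ωB97M-V/def2-TZVP//B3LYP-D3(BJ)/def2-SVP in the gas phase goes with the larger share of its change in bond order that C1-O7 has made at the transition state.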